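`C/[C:3]([C:7](=[O:5])[NH2:9])=[CH:6]/O`

At the saddle point the reacting atoms form a ring of four: N9, C7, C3 and C6. N9 starts out bonded to C7, C7 is bonded to C3, and C3 is bonded to C6. The fourth edge of the ring is the contact between N9 and C6.

What happens inside that ring? The reactant `C/[C:3]([C:7](=[O:5])[NH2:9])=[CH:6]/O` carries an amide group on C3, with C7 as the carbonyl carbon, O5 as its oxygen and N9 as the amino nitrogen. C6 bears a hydroxyl group. In the product `C[C:3](=[C:7]=[O:5])[C@H:6](O)[NH2:9]` the amino group stands on C6. N9-C6 forms and C7-N9 breaks. C3-C6 drops to a single bond, and C7-C3 rises to a double bond. C7 then holds two double bonds, one to C3 and one to O5, and C6 has four single bonds.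

At which level were the structures found, and from where is the climb counted? The saddle point and the minima on both sides were optimised at B3LYP-D3(BJ)/def2-SVP, and energies are given in electronic energy at B3LYP-D3(BJ)/def2-SVP in the gas phase, unless something else is named, and a barrier is counted from the minimum at the reactant end of the path.

How high is the barrier for this shift of the amino group at the geometry's own level? The optimised structures yield a barrier of 59.5 kcal/mol in electronic energy above the minimum at the reactant end of the path at B3LYP-D3(BJ)/def2-SVP in the gas phase. Between the two ends the same structures show a reaction energy in electronic energy between the minima at the two ends of the path at B3LYP-D3(BJ)/def2-SVP in the gas phase that comes to 26.1 kcal/mol.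

What does the number become under the level whose name differs only in the dispersion term? A single point here leads to a barrier of 59.4 kcal/mol in electronic energy above the minimum at the reactant end of the path at B3LYP/def2-SVP//B3LYP-D3(BJ)/def2-SVP in the gas phase. As for the shift, set against B3LYP-D3(BJ)/def2-SVP, B3LYP/def2-SVP//B3LYP-D3(BJ)/def2-SVP moves the barrier, counted from the minimum at the reactant end of the path, by 0.1 kcal/mol, which counts as about the same, both in electronic energy in the gas phase. For the two ends this level has a reaction energy in electronic energy between the minima at the two ends of the path at B3LYP/def2-SVP//B3LYP-D3(BJ)/def2-SVP in the gas phase that comes to 25.9 kcal/mol.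

What does the next level in the series make of the same saddle point? The answer is a barrier of 62.3 kcal/mol in electronic energy above the minimum at the reactant end of the path at M06-2X/def2-TZVP//B3LYP-D3(BJ)/def2-SVP in the gas phase. In the comparison, set against B3LYP-D3(BJ)/def2-SVP, M06-2X/def2-TZVP//B3LYP-D3(BJ)/def2-SVP raises the barrier, counted from the minimum at the reactant end of the path, by 2.7 kcal/mol, both in electronic energy in the gas phase. The product end comes with a reaction energy in electronic energy between the minima at the two ends of the path at M06-2X/def2-TZVP//B3LYP-D3(BJ)/def2-SVP in the gas phase that comes to 22.9 kcal/mol.

One level remains. Where does it place the two ends and the saddle point? For the ends the single points show a reaction energy in electronic energy between the minima at the two ends of the path at ωB97M-V/def2-TZVP//B3LYP-D3(BJ)/def2-SVP in the gas phase that comes to 22.7 kcal/mol. For the climb they show a barrier of 60.0 kcal/mol in electronic energy above the minimum at the reactant end of the path at ωB97M-V/def2-TZVP//B3LYP-D3(BJ)/def2-SVP in the gas phase. On the shift, set against B3LYP-D3(BJ)/def2-SVP, ωB97M-V/def2-TZVP//B3LYP-D3(BJ)/def2-SVP moves the barrier, counted from the minimum at the reactant end of the path, by 0.5 kcal/mol, which counts as about the same, both in electronic energy in the gas phase.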